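`CO[C:8]1=[CH:6][C@H:11]2[C:7](=O)[O:2][C@@H:10]1[C:1](C)=[C:3]2C(F)(F)F>>CO[c:8]1[cH:6][cH:11][c:3](C(F)(F)F)[c:1](C)[cH:10]1.O=[C:7]=[O:2]`

`CO[C:8]1=[CH:6][C@@H:11]2[C:7](=O)[O:2][C@H:10]1[C:1](C)=[C:3]2OC>>CO[c:8]1[cH:6][cH:11][c:3](OC)[c:1](C)[cH:10]1.O=[C:7]=[O:2]`

Read from left to right, both reactions drawn here are of one class: each is a retro-Diels-Alder loss of carbon dioxide from the bicyclic adduct of a 2-pyrone and an alkyne.

The trifluoromethyl member and the methoxy member differ at one atom: C3 carries a trifluoromethyl group in the one and a methoxy group in the other. The rest of the connectivity reads alike. Each starting molecule has two bridgehead carbons, C10 and C11, each bearing one hydrogen and joined by three two-atom bridges. One bridge is the ring ester: its carbonyl carbon C7 is bonded to C11, and its ring oxygen O2 is bonded to C10. The second bridge is the C6-C8 double bond, with C6 on C11, C8 on C10 and a methoxy group on C8. The third is the C3-C1 double bond, with C3 on C11, C1 on C10 and a methyl group on C1.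

Two bonds break, C11-C7 and C10-O2, and the ester bridge comes off as carbon dioxide, in which O2-C7 rises to a double bond. No bond forms between atoms that were apart. The six carbons that remain are already a ring, and it becomes a benzene ring: C11-C6, C11-C3, C8-C10 and C10-C1 gain double-bond character.

The changed group stands on neither breaking bond. Its carbon, C3, is next to C11, which loses C11-C7, and C1 lies between C3 and C10.

The product of the methoxy member has methoxy groups on C3 and C8; that of the trifluoromethyl member has the trifluoromethyl group on C3 and a methoxy group on C8. Both keep the methyl group on C1.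

No structure is optimised anew for either level: the geometries are those of B3LYP-D3(BJ)/def2-SVP; for either member a barrier is the height above the reactant at its lowest located minimum; the barriers are given in electronic energy, in the gas phase; which barrier is the lower is said only for gaps over 1.0 kcal/mol.

At B3LYP-D3(BJ)/def2-SVP, the trifluoromethyl member has a barrier of 19.1 kcal/mol and the methoxy member one of 12.6 kcal/mol; the methoxy member's is the lower by 6.5 kcal/mol.

The trifluoromethyl member comes to a barrier of 17.5 kcal/mol at B3LYP-D3(BJ)/def2-TZVP, the methoxy member to one of 10.8 kcal/mol; between the two lies a gap of 6.7 kcal/mol, the methoxy member being the lower.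

Set against B3LYP-D3(BJ)/def2-SVP, B3LYP-D3(BJ)/def2-TZVP moves the trifluoromethyl member's barrier by -1.6 kcal/mol and the methoxy member's by -1.8 kcal/mol; with its sign, as the methoxy member's barrier less the trifluoromethyl member's, the gap reads -6.5 kcal/mol and then -6.7 kcal/mol: a move of 0.2 kcal/mol.

With 329 pairs of 247 reactions of this class counted, the same change of level moves a barrier by 1.6 kcal/mol in the median and a pair's gap by 0.2 kcal/mol, sizes without sign; eight of ten gaps move by 0.3 kcal/mol or less; where the gap is called at B3LYP-D3(BJ)/def2-SVP, in 129 pairs, the order holds at B3LYP-D3(BJ)/def2-TZVP in 111, turns in none and is too close to call in 18; this pair is one of those counted.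

With a further pair of the class in view, the gap at B3LYP-D3(BJ)/def2-SVP carries over to B3LYP-D3(BJ)/def2-TZVP as it is, within 0.3 kcal/mol in eight cases of ten; a single barrier is another matter: its median move, 1.6 kcal/mol, is at least twice the gap's, 0.2 kcal/mol; how true either level is lies outside these numbers.

For this pair the gap's move is 0.2 kcal/mol: within the 0.3 kcal/mol that covers eight cases of ten; the order of the two holds, with the methoxy member the lower at B3LYP-D3(BJ)/def2-SVP as at B3LYP-D3(BJ)/def2-TZVP.

How often such an estimate holds was counted on some computed cases of the class; for further cases it may hold less often.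

On the same geometries the more reliable ωB97M-V/def2-TZVP gives barriers of 24.5 kcal/mol for the trifluoromethyl member and 17.1 kcal/mol for the methoxy member.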